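Trust nothing but the structures, and begin with them. `C[C-:12]=[N+:6]=[CH2:2]` meets `O[C:9]#[C:5]O` and gives `C[C:12]1=[N:6][CH2:2][C:9](O)=[C:5]1O`: that is the first reaction. `[H]/[C-:13]=[O+:8]\[H]` meets `CO[CH:1](N)O` and gives `CO[C:1](N)(O)[CH2:13][OH:8]`: that is the second reaction.

Now read the opening drawing atom by atom. C12 carries a methyl group and a formal minus charge, N6 carries a formal plus charge, and C2 is a methylene end; double bonds run from C12 to N6 and from N6 to C2. The other starting structure is a triple bond between C5 and C9, with a hydroxyl group on each of these carbons. Which bonds have to change to reach the product? C5-C12 forms and C2-C9 forms, two new carbon-carbon bonds. C2-N6 drops to a single bond. C5-C9, triple at the start, stands as a double bond in the product. Nothing in this drawing breaks. Check the product atom by atom. C12 still has its methyl group and its double bond to N6, and the formal charges on both atoms are gone. C2 is now a ring methylene group between N6 and C9. C5 and C9 each keep their hydroxyl group. The product holds a five-membered ring with one nitrogen atom in it. Walking round it, the atoms are C12, N6, C2, C9 and C5.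

The second drawing gets the same inspection. C13 carries one hydrogen and a formal minus charge, and a double bond joins it to O8, which carries a formal plus charge and a hydrogen of its own. The other starting structure centres on C1, a carbon with four single bonds: to a methoxy group, to an amino group, to a hydroxyl group and to the hydrogen H1. Here too the list of changes can be read off. C13-H1 forms and C1-C13 forms. C1-H1 breaks. C13-O8 drops to a single bond. In the product C1 keeps its methoxy, amino and hydroxyl groups, and C13 stands where H1 stood. C13 now bears two hydrogens and a hydroxyl group built from O8 and its hydrogen. The formal charges are gone here as well. This product is an open chain, with no ring drawn.

Are any atoms lost along the way? Every atom drawn at the start stands in the product, in the first reaction and in the second alike. Lay the two drawings side by side. Each starts from a carbon with a formal minus charge next to an atom with a formal plus charge, nitrogen in the first reaction and oxygen in the second. In each, two bonds form, and the carbon that bore the minus charge ends bonded to a new carbon. The differences are just as plain. The first reaction closes a ring and the second does not. The first reaction builds on a triple bond, and the second builds on a carbon with four single bonds. The new bonds of the first reaction both join carbon to carbon, while those of the second join carbon to carbon and carbon to hydrogen.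

Run down the changing bonds of each drawing and the pairing stands out: one or more of the bonds that form or break in the second reaction end at a hydrogen atom, in the first reaction none does; both start from two molecules and end as one; the two are paired because their electronic barriers lie within 5.0 kcal/mol, their heavy atoms within three, they share no molecule and are not of one class.

Where do the hydrogens sit in the drawings? In the first reaction they sit on the methyl group, on the methylene end and on the two hydroxyl groups. C2 keeps both of its hydrogens, and C5, C9 and C12 carry none. In the second reaction they sit on C13, on O8, on the methoxy group, on the amino group, on the hydroxyl group and at H1. H1 alone changes its atom: it starts on C1 and ends on C13.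

All barriers here stand at ωB97M-V/def2-TZVP on geometries from B3LYP-D3(BJ)/def2-SVP in the gas phase; each barrier is counted from the separated molecules. Temperature 298.15 K; zero-point and thermal terms from a frequency calculation at B3LYP-D3(BJ)/def2-SVP. The barrier of the first reaction, kind by kind, in kcal/mol: 8.7 (electronic energy), 10.1 (with zero-point energy), 9.5 (enthalpy), 20.9 (free energy, harmonic, 1 atm), 19.5 (free energy, low modes after Grimme, 1 M). The barrier of the second reaction, kind by kind, in kcal/mol: 10.9 (electronic energy), 10.9 (with zero-point energy), 10.2 (enthalpy), 21.9 (free energy, harmonic, 1 atm), 20.3 (free energy, low modes after Grimme, 1 M). From 1 atm to 1 M both free-energy barriers fall by 1.9 kcal/mol at 298.15 K (RT ln 24.46): in each reaction two molecules become one saddle point. What is left of the last step once the standard state is set aside, +0.5 in the first reaction and +0.3 kcal/mol in the second, is the low modes' treatment after Grimme.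

The second reaction's barrier is the higher by 2.2 kcal/mol in electronic energy; in free energy (low modes after Grimme, 1 M) no more than 1.0 kcal/mol lies between the two. Step by step, the first reaction's barrier less the second's changes by +1.4 with zero-point energy, by +0.1 on the way to enthalpy, by -0.3 on the way to free energy and by +0.2 kcal/mol in the last step: together +1.4 kcal/mol, from -2.2 kcal/mol in electronic energy to -0.8 kcal/mol in free energy (low modes after Grimme, 1 M); a plus raises the first reaction's barrier against the second's. Of the four steps zero-point energy moves the gap most; in 57 of every 100 pairs of this kind (a hydrogen at the changing bonds in one reaction alone; both from two molecules to one) chosen as this one is, computed alike, in which one step leads at all, the same step leads. With zero-point energy the second reaction's barrier changes by 0.0 and the first reaction's by +1.4 kcal/mol: the lower step is the second reaction's.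

In the second reaction as drawn, C1-H1 ties the lone hydrogen to the carbon that bears the methoxy, amino and hydroxyl groups. The drawings show seven bonds to hydrogen at the start of the first reaction and nine at the start of the second. The first reaction has seven modes above 2,500 cm-1 in the two separate molecules and seven at the saddle point; the second has nine and eight; in both the first count equals the number of bonds to hydrogen atoms; C1-H1, the one bond to hydrogen that breaks in the second reaction, stands beside one such mode that is missing at its saddle point; the first reaction has no bond to hydrogen that breaks and keeps every such mode. The modes above 2,500 cm-1 move the first reaction's barrier by +0.1 and the second's by -3.7 kcal/mol: the second reaction's part is the lower; all other modes together move the first's by +1.3 and the second's by +3.7 kcal/mol. What the modes above 2,500 cm-1 take in the second reaction, all other modes together about give back. As in 67 of 100 pairs of this kind, the reaction with a hydrogen among the atoms whose bonds form or break has the lower zero-point step; this share is counted over all pairs of the kind, and asks only which zero-point step is the lower.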